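Trust only what is drawn: `O=c1o[cH:6][cH:4][cH:8][cH:5]1.CC(=O)N(C)[CH:3]=[CH2:9]>>CC(=O)N(C)[C@@H:3]1[C@@H:6]2OC(=O)[C@@H:5]([CH:8]=[CH:4]2)[CH2:9]1`. The ring oxygen sits on C6 and the ring carbonyl carbon sits on C5, with C4 and C8 between them. On the alkene, the nitrogen of the amide group sits on C3, that nitrogen also bears a methyl group, and C9 is a methylene end. Two bonds form, C5-C9 and C6-C3. C8-C4 rises to a double bond, C4-C6 and C5-C8 drop to single bonds, and C9-C3 drops to a single bond.

As drawn, from left to right, this step is a Diels-Alder reaction of a 2-pyrone with an alkene.

The forecaster reasoned that both new bonds would close in a single stage, through one transition state and with no intermediate. The forecaster expected the pairing of C9 with C5 and of C3 with C6 to be a poor polar match, and it expected the ring to give up its delocalization only at a cost to the barrier. The forecaster reasoned that C9 should bond to C5 first because the amide nitrogen would push density onto C9 and would hold positive character at C3 until C6-C3 closed. The forecaster also reasoned that the transition state should be central because the exothermic gain of two sigma bonds would be opposed by the resistance of the ring.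

Now the calculation. The level is B3LYP-D3(BJ)/def2-SVP in the gas phase and the energies are given in electronic energy, unless something else is named; a barrier is counted from the complex of the two partners. By bond order is meant the Wiberg bond order in the IAO basis.

Where do C5 and C9, and C6 and C3, stand near the start of the stretch? At 5% of the stretch of the path in which the bonds change the electronic energy at B3LYP-D3(BJ)/def2-SVP in the gas phase is 13.2 kcal/mol above the complex of the two partners, with C5-C9 at 2.59 Å (bond order 0.06), C6-C3 at 2.63 Å (0.05).

Where does the transition state lie? The transition state lies at 51% of the stretch of the path in which the bonds change. The blind forecast that the transition state would be central holds: the two forming bonds have made 45% of their change in bond order at the transition state, on average: by that measure (under 40% early, over 60% late) it is central; where it lies on the way, in per cent of the stretch, is another measure.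

And how high is that saddle point? The calculation gives a barrier of 30.5 kcal/mol in electronic energy above the complex of the two partners at ωB97M-V/def2-TZVP//B3LYP-D3(BJ)/def2-SVP in the gas phase. The path's own figure is a barrier of 28.8 kcal/mol in electronic energy above the complex of the two partners at B3LYP-D3(BJ)/def2-SVP in the gas phase. The blind forecast of 22.0 kcal/mol for the barrier in electronic energy above the complex of the two partners at B3LYP-D3(BJ)/def2-SVP in the gas phase came out 6.8 kcal/mol too low.

At what point of the stretch is each of C5-C9 and C6-C3 half changed? C5-C9 is half changed at 52% of the stretch of the path in which the bonds change, and C6-C3 is half changed at 57% of that stretch. The blind forecast that C5-C9 would change before C6-C3 along the path stays open: the calculation does not settle it.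

As for the shape of the path, the forecast that the path would run in one stage holds: along the path the bonds change in one stage.

What stands at C5-C9 and C6-C3 further on, past the saddle point? At 72% of the stretch of the path in which the bonds change the electronic energy at B3LYP-D3(BJ)/def2-SVP in the gas phase is 20.8 kcal/mol above the complex of the two partners, with C5-C9 at 1.89 Å (bond order 0.75), C6-C3 at 1.98 Å (0.67).

At 72% of that stretch the path is not yet at its end: the energy there lies 30.4 kcal/mol above the minimum at the product end of the path. The step has a reaction energy in electronic energy between the minima at the two ends of the path at B3LYP-D3(BJ)/def2-SVP in the gas phase that comes to -9.6 kcal/mol. With the geometries unchanged, a better level, ωB97M-V/def2-TZVP, gives this step a reaction energy of -17.1 kcal/mol.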